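Two aldehydes meet the same furan here, `Br[c:1]1[cH:5][cH:2][cH:3]o1`, which carries bromine on C1, next to the ring oxygen; C3 is the other ring carbon bound to that oxygen. The reactions as drawn are `Br[c:1]1o[cH:3][cH:2][cH:5]1.FC(F)C[CH:9]=[O:4]>>FC(F)C[C@H:9]1[C@@:1]2(Br)O[C@H:3]([CH:2]=[CH:5]2)[O:4]1` and `Br[c:1]1o[cH:3][cH:2][cH:5]1.c1coc(C[CH:9]=[O:4])c1>>Br[C@:1]12O[C@H:3]([CH:2]=[CH:5]1)[O:4][C@H:9]2Cc1ccco1`. In each aldehyde the carbonyl carbon C9 is bonded to a methylene, and the methylene bears the varied group: difluoromethyl in one member, 2-furyl in the other. The group stands on no atom that gains a bond; one methylene separates it from C9. Two bonds form, C1-C9 and C3-O4. In the drawn product C3 bears both oxygens and C1 keeps its bromine. C5-C2 rises to a double bond, while C1-C5, C2-C3 and C9-O4 each drop to a single bond.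

The forecaster reasoned that the difluoromethyl group would pull density out of the carbonyl through the intervening bonds. It expected this pull to make C9 more receptive to attack by C1. The 2-furyl group was expected to do little of the kind, because the methylene would insulate its conjugation from the carbonyl. The forecaster concluded that the pull of the two fluorines would decide the matter and that the difluoromethyl member would have the lower barrier. It guessed a size for the gap too.

The level is ωB97M-V/def2-TZVP//B3LYP-D3(BJ)/def2-SVP in the gas phase, the energies are given in electronic energy and a barrier is counted from the separated molecules, unless something else is named. Each member's transition state is the exo one; the endo paths are not compared here. On the direction of the effect, the blind forecast that the difluoromethyl member would have the lower barrier holds: the barrier in electronic energy above the separated molecules at ωB97M-V/def2-TZVP//B3LYP-D3(BJ)/def2-SVP in the gas phase for the difluoromethyl member, 22.6 kcal/mol, is lower than that for the 2-furyl member, 24.4 kcal/mol. The blind forecast of 1.5 kcal/mol for the gap by which the difluoromethyl member would lie below the other, both barriers taken in electronic energy above the separated molecules at ωB97M-V/def2-TZVP//B3LYP-D3(BJ)/def2-SVP in the gas phase, came out 0.3 kcal/mol too small, which counts as a hit. In the calculation, the barrier in electronic energy above the separated molecules at ωB97M-V/def2-TZVP//B3LYP-D3(BJ)/def2-SVP in the gas phase of the difluoromethyl member lies 1.8 kcal/mol below that of the 2-furyl member.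

The next place to look is the transition state of each member. For what comes now, the charges are IAO charges and the bond orders are of Wiberg's kind, in the IAO basis, at B3LYP-D3(BJ)/def2-SVP. The methylene carrying the varied group is bonded to C9, one end of the forming C1-C9 bond, and that bond is the one to ask about, then C3-O4, whose oxygen is the carbonyl partner of C9. Beside how far each has come stand the charges on C1, C3, C9 and O4. The two members are about the same in the share of its change in bond order that C1-C9 has made, the share of its change in bond order that C3-O4 has made, the charge on C1, the charge on C3, the charge on C9 and the charge on O4, all at the transition state. The transition state is central in both members. Where the step ends, the reaction energy in electronic energy between the separate, relaxed molecules of the two sides at ωB97M-V/def2-TZVP//B3LYP-D3(BJ)/def2-SVP in the gas phase for the difluoromethyl member, -3.3 kcal/mol, is lower than that for the 2-furyl member, -2.2 kcal/mol. Finally, the barrier in electronic energy above the separated molecules at B3LYP-D3(BJ)/def2-SVP in the gas phase for the 2-furyl member, 23.5 kcal/mol, is higher than that for the difluoromethyl member, 21.1 kcal/mol.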